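`CC[C:9](C(=[OH+])[C:3](C)=[CH2:1])=[CH2:2]`

Which groups sit at the ends of this molecule? C1 and C2 are both terminal methylene carbons. C1 is doubly bonded to C3, which carries a methyl group, and C2 is doubly bonded to C9, which carries an ethyl group. Between C3 and C9 stands one unlabelled carbon, and it bears the oxygen, drawn as a protonated carbonyl with one hydrogen and the formal positive charge. The reaction as drawn is `CC[C:9](C(=[OH+])[C:3](C)=[CH2:1])=[CH2:2]>>CC[C:9]1=C(O)[C+:3](C)[CH2:1][CH2:2]1`. As drawn, from left to right, this step is a Nazarov cyclisation.

What, then, is the reactant? It is a protonated ketone with an alkene arm on each side: the double bonds C1-C3 and C9-C2 are each joined to the central carbon. The arms differ in one respect, a methyl group on C3 and an ethyl group on C9.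

How are the reacting atoms linked? Read from C1, the carbon chain runs through C3, the oxygen-bearing carbon and C9 to C2: five carbons, with a methylene group at each terminus.

Which bonds change? The two methylene ends join, and C1-C2 forms as the new bond of the step. C1-C3 drops to a single bond, and C9-C2 drops to a single bond.

What is new in the product, `CC[C:9]1=C(O)[C+:3](C)[CH2:1][CH2:2]1`? It holds a new five-membered ring of carbon atoms. In that ring, a double bond links C9 to the carbon that now carries a neutral hydroxyl group. C3 bears its methyl group and now the formal positive charge, and C1 and C2 are ring methylene groups.

Barriers from the reactant at its lowest located minimum, in electronic energy, in the gas phase, on geometries optimised at B3LYP-D3(BJ)/def2-SVP.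

At B3LYP-D3(BJ)/def2-SVP this step's barrier is 12.1 kcal/mol, at ωB97M-V/def2-TZVP 12.7 kcal/mol: a move by +0.6 kcal/mol. Eight of ten of the 133 steps of its class computed alike show a move between -3.5 kcal/mol and +0.5 kcal/mol, with a median of -1.3 kcal/mol: this step lies over the upper end of that span. In eight of ten or more of these steps the class's median, added to the barrier at B3LYP-D3(BJ)/def2-SVP, gave the barrier at ωB97M-V/def2-TZVP to within 2.2 kcal/mol: on a next step of the class computed alike allow for that much. For this step too the sum came within the allowance: 10.8 kcal/mol, 1.9 kcal/mol from its barrier at ωB97M-V/def2-TZVP; that allowance is the span's longer side: a step can lie beyond the nearer end of the span and within the allowance; taken as it is, the barrier at B3LYP-D3(BJ)/def2-SVP misses that at ωB97M-V/def2-TZVP by 0.6 kcal/mol; this step is itself among the 133 steps counted.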